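Student: How high is the barrier for this step, and what does its transition state look like?

Tutor: Start with what the forecaster had in front of it. It could see the two structures, the bonds that change, the level and the medium, and it could see no number of the calculation. As drawn, from left to right, this step is an addition of a singlet carbene to an alkyne (a cyclopropene forms). Partner A is `[Cl:3][C:5][Cl:4]`, which bears Cl3, Cl4 and C5, and partner B is `[CH:2]#[C:9]C(=O)OCC`, which bears C2 and C9. C5 carries Cl3 and Cl4. C2 is the alkyne carbon with the hydrogen, and C9 is the alkyne carbon with the ester group. C5-C2 and C5-C9 are the two new bonds. The product as drawn holds a three-membered ring.

Now follow the forecast. The forecaster pictured the empty p orbital of the carbene attacking the filled pi system of the triple bond. It reasoned that the ester group would pull electron density out of the alkyne, and that this would raise the barrier. It argued that the entropy of bringing two molecules together would also weigh on the free energy barrier. The forecaster mistakenly expected more electron density on the terminal carbon C2, which the ester group in fact makes the electrophilic end of the alkyne. On that mistaken premise, the carbene should approach C2 first. It judged that C5-C2 would be partially made, while C5-C9 would lag well behind near the ester group. Both distances should stay far from those of the finished ring, and the triple bond should lengthen only slightly. An exergonic addition of this kind should have an early transition state.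

Take the geometry next. The optimised saddle point has a C5-C2 distance of 2.25 Å at the transition state. The forecast of 2.12 Å for C5-C2 was 0.13 Å too short, which counts as a hit. Its other forming bond shows a C5-C9 distance of 2.68 Å. The forecast of 2.58 Å for C5-C9 was 0.10 Å too short, which counts as a hit. The finished ring has a C5-C2 distance of 1.47 Å at the product end of the path and a C5-C9 distance of 1.46 Å.

How far have the bonds come? Charges are IAO charges and bond orders are Wiberg bond orders in the IAO basis, at B3LYP-D3(BJ)/def2-SVP. The saddle point carries C5-C2 with a bond order of 0.24 at the transition state and C5-C9 with a bond order of 0.17. The other changing bonds there are C2-C9 with a bond order of 2.60, Cl3-C5 with a bond order of 1.25 and C5-Cl4 with a bond order of 1.24. The C-Cl bonds are formally single on both sides of the step, and are listed here only because their computed bond orders shift. C5-C2 has made 23% of its change in bond order, and C5-C9 has made 16% of its change in bond order. On average the two forming bonds stand at 19% of their change in bond order. The blind forecast that the transition state would be early holds: this is an early transition state.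

Next, the frontier orbitals of the two partners. The gap from the HOMO of partner A to the LUMO of partner B at B3LYP-D3(BJ)/def2-SVP, 5.7 eV, is larger than the gap from the HOMO of partner B to the LUMO of partner A at B3LYP-D3(BJ)/def2-SVP, 4.4 eV. Turning to the charge at the saddle point, partner A has taken up 0.06 e of charge at the transition state, and partner B has given up 0.06 e of charge at the transition state.

Before any energy, a word on terms: energies are given in free energy (low modes after Grimme, 1 M) at ωB97M-V/def2-TZVP//B3LYP-D3(BJ)/def2-SVP in the gas phase, unless something else is named, and a barrier is counted from the separated molecules. On the cost of reshaping the partners, the electronic distortion energy of partner B at B3LYP-D3(BJ)/def2-SVP in the gas phase, 2.9 kcal/mol, is larger than that of partner A, 0.1 kcal/mol. Once reshaped, the two meet with an electronic interaction energy of -6.8 kcal/mol between the two distorted partners at the transition state at B3LYP-D3(BJ)/def2-SVP in the gas phase. Across the whole step the calculation has a reaction energy in free energy (low modes after Grimme, 1 M) between the separate, relaxed molecules of the two sides at ωB97M-V/def2-TZVP//B3LYP-D3(BJ)/def2-SVP in the gas phase that comes to -52.0 kcal/mol.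

That leaves the climb itself. Keeping the structures of the saddle point and of the minima on both sides as B3LYP-D3(BJ)/def2-SVP gave them, the barrier in free energy (low modes after Grimme, 1 M) above the separated molecules in the gas phase is 7.2 kcal/mol at B3LYP-D3(BJ)/def2-SVP, 7.1 kcal/mol at PBE0-D3(BJ)/def2-SVP, 12.2 kcal/mol at ωB97X-D/def2-SVP, 14.4 kcal/mol at ωB97X-D/def2-TZVP and 13.1 kcal/mol at ωB97M-V/def2-TZVP. The blind forecast of 14.0 kcal/mol for the barrier in free energy (low modes after Grimme, 1 M) above the separated molecules at ωB97M-V/def2-TZVP//B3LYP-D3(BJ)/def2-SVP in the gas phase was 0.9 kcal/mol too high, which counts as a hit.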